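Let us put the ring on the board and just read it. The reactant is `Oc1c[n:8][nH:7][cH:4]1`, a five-membered ring with two neighbouring nitrogens, N7 and N8. N7 already carries a hydrogen of its own. C4 sits beside N7 and carries H4. On its other side C4 is joined to the ring carbon that bears the hydroxy group. The product is `OC1=[C-:4][NH2+:7][N:8]=C1`, drawn with a negative formal charge on C4 and a positive one on N7, which now holds two hydrogens.

What has to happen is short to say. C4-H4 breaks. N7-H4 forms. C4 and N7 are bonded to each other, so the three reacting atoms C4, H4 and N7 make a ring of three atoms at the transition state.

What would one expect from the drawing alone? The forecaster reasoned that H4 would have to pass through a tight bridging arrangement with poor overlap to both centres. It reasoned that the product, with its separated charges, should lie above the reactant in energy. The forecaster concluded that the transition state should therefore look like the product. It expected the bond from C4 to H4 to stretch before the bond from N7 to H4 sets in. The forecaster pictured a single bridged structure with no intermediate, so it expected the change to go through in one sweep. The forecaster judged that its figure for the barrier should be the one usual for hydrogen shifts that make ylides of this kind.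

Now we walk the path, and we need our conventions on the board: barriers are counted from the minimum at the reactant end of the path; unless something else is named they are given in electronic energy, in the gas phase, at B3LYP-D3(BJ)/def2-SVP. For the bonds, the bond orders are of Wiberg's kind, in the IAO basis.

We look at where H4 stands between its two partners near the reactant end. In the calculation, 22% into the stretch of the path in which the bonds change, the electronic energy at B3LYP-D3(BJ)/def2-SVP in the gas phase stands at 65.4 kcal/mol above the minimum at the reactant end of the path; N7-H4 is 1.49 Å long (bond order 0.12), C4-H4 is 1.19 Å long (0.78).

Where is the top of the path, and how high is it? The calculation places it plainly: the transition state comes at 59% of the stretch of the path in which the bonds change. For the height it gives a barrier of 85.3 kcal/mol in electronic energy above the minimum at the reactant end of the path at B3LYP-D3(BJ)/def2-SVP in the gas phase. Beside it, on the same geometries, we write a barrier of 81.6 kcal/mol in electronic energy above the minimum at the reactant end of the path at ωB97M-V/def2-TZVP//B3LYP-D3(BJ)/def2-SVP in the gas phase. On the height, the blind forecast of 55.0 kcal/mol for the barrier in electronic energy above the minimum at the reactant end of the path at B3LYP-D3(BJ)/def2-SVP in the gas phase came out 30.3 kcal/mol too low. On the position of the top, the blind forecast that the transition state would be late holds: judged by how far the bond changes have come, the transition state is late.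

How do the two bonds to H4 compare at that top? By the calculation, at the transition state, C4-H4 and N7-H4 are about equally far along. The midpoints of the two changes can be set side by side as well: C4-H4 is half changed at 48% of the stretch of the path in which the bonds change, and N7-H4 is half changed at 52% of that stretch. On the sequence, the blind forecast that C4-H4 would change before N7-H4 along the path stays open: the calculation does not settle it.

Past the top we look once again at H4, now near the product end, and at what is left of its tie to C4. There, 93% into the stretch of the path in which the bonds change, the electronic energy at B3LYP-D3(BJ)/def2-SVP in the gas phase stands at 77.6 kcal/mol above the minimum at the reactant end of the path; N7-H4 is 1.05 Å long (bond order 0.80), C4-H4 is 1.75 Å long (0.07).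

That leaves the course of the path as a whole: the blind forecast that the path would run in one stage holds: along the path the bonds change in one stage.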